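Suppose you are handed a drawing, a list of the bonds that change, a level and a medium, and nothing else. That was the forecaster's position: it could see the structures, but it could see no energy, no distance and no charge. Here is the reaction as it was drawn: `C[C:7](=[O:4])[C:8](C(F)F)=[C:3]=[O:2].FC(F)(F)[CH:6]=[O:5]>>C[C:7]1=[C:8](C(F)F)[C:3](=[O:2])[O:5][C@H:6](C(F)(F)F)[O:4]1`. The step drawn here, read from left to right, is a [4+2] cycloaddition of an alpha-oxoketene with a carbonyl compound to a 1,3-dioxin-4-one. Partner A is `C[C:7](=[O:4])[C:8](=[C:3]=[O:2])C(F)F`, which bears O2, C3, O4, C7 and C8, and partner B is `[O:5]=[CH:6]C(F)(F)F`, which bears O5 and C6.

What can you read off the drawing? In partner A, O4 is double-bonded to C7, which carries a methyl group. C7 is joined to C8, which carries a difluoromethyl group and is double-bonded to C3, the central carbon of the ketene, and C3 is double-bonded to O2. In partner B, C6 carries the trifluoromethyl group and is double-bonded to O5. Two bonds form, O4-C6 and C3-O5. The drawn product holds a six-membered ring. In that ring C7-C8 rises to a double bond, while O4-C7, C8-C3 and C6-O5 each drop to a single bond.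

What should someone with only this drawing make of it? The forecaster reasoned that C3 would be strongly electrophilic and that the lone pair of O5 would engage it readily. It thought that O4 would be a modest nucleophile, and that the trifluoromethyl group would make C6 exceptionally electrophilic. It expected C3-O5 to be well developed at the transition state and O4-C6 to stay long. The forecaster pictured one bond well developed and the other largely unformed, and it concluded that the transition state would be central. The forecaster argued that the pairing of a ketene carbon with a carbonyl oxygen would be very favorable, and, mistakenly, that fluorination of the aldehyde would sharpen it further (fluorination in fact makes that oxygen less nucleophilic); that reasoning would fix its estimate of the barrier.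

Now open the calculation, and begin with the geometry. Take C3-O5. The product end gives you the yardstick, a C3-O5 distance of 1.38 Å at the product end of the path, and the optimised saddle point has a C3-O5 distance of 2.16 Å at the transition state. The forecast of 1.75 Å for C3-O5 is 0.41 Å shorter than the calculated value.

Now cross the ring to the other new bond. Here the path ends with an O4-C6 distance of 1.41 Å at the product end of the path, and the saddle point shows an O4-C6 distance of 2.09 Å at the transition state. The forecast of 2.35 Å for O4-C6 is 0.26 Å longer than the calculated value. O4-C6 at the transition state, 2.09 Å, is shorter than C3-O5, 2.16 Å.

How far have the two new bonds come? Charges are IAO charges and bond orders are Wiberg bond orders in the IAO basis, at B3LYP-D3(BJ)/def2-SVP. The saddle point carries an O4-C6 bond order of 0.21 at the transition state and a C3-O5 bond order of 0.16. O4-C6 stands at 21% of its change in bond order, and C3-O5 stands at 16% of its change in bond order. On average the two forming bonds stand at 18% of their change in bond order, with a synchronicity of 0.88 at the transition state. The path runs in one stage, and along the path O4-C6 and C3-O5 change together. At the transition state, O4-C6 and C3-O5 are about equally far along. The blind forecast that the transition state would be central does not hold: the saddle point is early.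

And the old bonds? Inside partner A you find a C7-C8 bond order of 1.13 at the transition state, an O4-C7 bond order of 1.65 and a C8-C3 bond order of 1.44. Beside them stand a C3-O2 bond order of 2.11 and a C6-O5 bond order of 1.72.

Has charge moved between the partners? Partner A has given up 0.05 e of charge at the transition state, and partner B has taken up 0.05 e of charge at the transition state. On O4 the path starts with a charge of -0.46 e on O4 at the reactant end of the path and reaches a charge of -0.40 e on O4 at the transition state. On O5 it starts with a charge of -0.35 e on O5 at the reactant end of the path and reaches a charge of -0.40 e on O5 at the transition state.

That leaves the energies. What follows is electronic energy at ωB97M-V/def2-TZVP on geometries from B3LYP-D3(BJ)/def2-SVP in the gas phase wherever nothing else is named, with each barrier counted from the complex of the two partners. What does it cost to bend each partner into its shape at the saddle point? The electronic distortion energy of partner A at B3LYP-D3(BJ)/def2-SVP in the gas phase, 11.4 kcal/mol, is larger than that of partner B, 3.0 kcal/mol. Set against that cost is an electronic interaction energy of -15.4 kcal/mol between the two distorted partners at the transition state at B3LYP-D3(BJ)/def2-SVP in the gas phase. Across the whole step, the calculation finds a reaction energy in electronic energy between the minima at the two ends of the path at ωB97M-V/def2-TZVP//B3LYP-D3(BJ)/def2-SVP in the gas phase that comes to -29.7 kcal/mol.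

So how high is the climb itself? The complex has to pass a 9.9 kcal/mol barrier in electronic energy above the complex of the two partners at ωB97M-V/def2-TZVP//B3LYP-D3(BJ)/def2-SVP in the gas phase. The blind forecast of 11.0 kcal/mol for the barrier in electronic energy above the complex of the two partners at ωB97M-V/def2-TZVP//B3LYP-D3(BJ)/def2-SVP in the gas phase lies 1.1 kcal/mol over the calculated value and counts as a hit.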